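The ring in which the bonds change is a ring of five reacting atoms at the transition state of this reaction: `[CH2:8]=[S+:3][O-:2].C[C:1]#[C:6]C(F)(F)F>>C[C:1]1=[C:6](C(F)(F)F)[CH2:8][S:3][O:2]1`. Three of those atoms come from `[CH2:8]=[S+:3][O-:2]`: the methylene carbon C8, the sulfur S3 and the oxygen O2, strung in a chain with a formal plus charge on sulfur and a formal minus charge on oxygen. The other two come from `C[C:1]#[C:6]C(F)(F)F`: the alkyne carbons C1 and C6. C1 carries the methyl group and C6 carries the trifluoromethyl group. As a synthetic chemist, I look at the two ends of the chain, C8 and O2, and ask what each one joins. In the drawing, C8 bonds to C6 and O2 bonds to C1. The alkyne has two different ends, so the drawing commits to one orientation: the oxygen is bonded to the carbon with the methyl group, and the methylene carbon is bonded to the carbon with the trifluoromethyl group. Both new bonds belong to the same step. The product, `C[C:1]1=[C:6](C(F)(F)F)[CH2:8][S:3][O:2]1`, is a five-membered ring that runs C1, C6, C8, S3, O2 and back to C1, with the double bond between C1 and C6. It carries no formal charges. The methyl and trifluoromethyl groups take part in no bond change and stay on their carbons. Anyone planning to make this ring then wants to know how high the step stands. Energies are electronic, at B3LYP-D3(BJ)/def2-SVP; the barrier is counted from the complex of the two partners; each number in a solvent rests on single points at the gas-phase geometries and is set against the gas phase; 0.5 kcal/mol or less counts as about the same. The calculation finds a barrier of 16.1 kcal/mol in the gas phase for this step. Acetonitrile raises the barrier by 0.3 kcal/mol in the conductor-like model and lowers it by 0.3 kcal/mol in SMD: both count as about the same as in the gas phase. Toluene raises the barrier by 0.1 kcal/mol in the conductor-like model and lowers it by 0.3 kcal/mol in SMD: both count as about the same as in the gas phase. In the conductor-like model the barrier comes out about the same in acetonitrile and in toluene: 0.2 kcal/mol apart. By charge is meant the IAO charge. The labelled atoms are C8, S3 and O2 of the chain and C1 and C6 of the alkyne; at them C8-C6 and O2-C1 form, C8-S3 drops to a single bond, and C6-C1 is a triple bond as drawn in the alkyne and a double bond as drawn in the product. At the transition state the labelled atoms bear 0.30 e less charge, signs aside, than at the reactant end of the path. Of every 100 steps computed alike whose labelled atoms bear over 0.10 e less charge, signs aside, at the transition state, acetonitrile in the conductor-like model lowers the barrier in 30, leaves it about the same in 35 and raises it in 35: this step is one of the 35 with about the same barrier; in SMD acetonitrile leaves this step's barrier about the same.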